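`COC[N+:7]([BH-:6](C)C)=[C:8](C)C>>COC[N:7]([B:6](C)C)[CH:8](C)C`

`CC[N+:7]([BH-:6](C)C)=[C:8](C)C>>CC[N:7]([B:6](C)C)[CH:8](C)C`

Each of the two reactions drawn here, read from left to right, is a hydride shift from boron to carbon in the Lewis adduct of a borane and an imine.

One group separates the two structures: the methoxymethyl member carries a methoxymethyl group on N7, and the ethyl member carries an ethyl group there. Both groups join N7 through a methylene carbon. In the methoxymethyl group that carbon bears a methoxy oxygen, and in the ethyl group it bears a methyl group.

The rest of the drawing is shared. Each reactant is an overall neutral molecule with a positive formal charge on N7 and a negative one on B6. B6 carries two methyl groups and the hydrogen H6, and it is bonded to N7. N7 is joined by a double bond to C8, which carries two methyl groups.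

In both members, H6 passes from boron to carbon: H6-C8 forms, B6-H6 breaks, and in the same step C8-N7 drops to a single bond. The varied group stands on N7, an end of C8-N7, one bond away from B6, which loses H6, and one bond away from C8, which gains it.

Each product has a neutral N7 carrying its methoxymethyl or ethyl group, a dimethylboryl group through B6, and an isopropyl group whose central carbon is C8, now bearing the former H6.

No lower barrier is named where the two lie within 1.0 kcal/mol; electronic energy and the level B3LYP-D3(BJ)/def2-SVP apply to every barrier here; one set of geometries, from the gas phase, serves both media; the two barriers have the same kind of zero: the reactant at its lowest located minimum.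

In the gas phase, the methoxymethyl member has a barrier of 23.9 kcal/mol and the ethyl member one of 25.6 kcal/mol; the methoxymethyl member's is the lower by 1.7 kcal/mol.

The methoxymethyl member's barrier stands at 25.8 kcal/mol and the ethyl member's at 27.7 kcal/mol in a conductor-like polarizable continuum model of acetonitrile: the methoxymethyl member has the lower barrier, by 1.9 kcal/mol.

The change from the gas phase to the conductor-like model of acetonitrile moves the methoxymethyl member's barrier by +1.9 kcal/mol and the ethyl member's by +2.1 kcal/mol: the gap (the ethyl member's barrier less the methoxymethyl member's) goes from +1.7 kcal/mol to +1.9 kcal/mol and so moves by 0.2 kcal/mol.

Over 115 counted pairs, made of 80 reactions of this class, barriers move by 2.7 kcal/mol in the median, gaps by 0.5 kcal/mol, each taken without its sign; in eight of ten pairs the gap moves by 1.0 kcal/mol at most; among the 75 pairs with a called gap in the gas phase the order is the same in the conductor-like model of acetonitrile for 65, the other way round for none and too close to call for 10; this pair is one of those counted.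

If a further pair of this class is in question, what the gap is in the gas phase serves as the estimate in the conductor-like model of acetonitrile, and eight of ten stay within 1.0 kcal/mol of that; a barrier by itself moves by 2.7 kcal/mol in the median, at least twice as far as a gap (0.5 kcal/mol); how true the continuum model is lies outside these numbers.

With 0.2 kcal/mol, the move of this pair's gap lies within the allowance of 1.0 kcal/mol; the order of the two holds, with the methoxymethyl member the lower in the gas phase as in the conductor-like model of acetonitrile.

How often such an estimate holds was counted on some computed cases of the class; for further cases it may hold less often.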